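On seeing `n1(-c2ncnc(c2)NC(NCC)=S)cnc(C[N:4](CC)CC#C)c1.[CH2:1]([Cl:8])C(NC)=O>>C#CC[N@@+:4](CC)(Cc1cn(-c2cc(NC(=S)NCC)ncn2)cn1)[CH2:1]C(=O)NC.[Cl-:8]`, the forecaster reasoned that two neutral molecules would give a cation and a chloride with nothing around to stabilise them.

The change drawn is a halide displacement at carbon by a tertiary amine.

Let us read the board before going on. N4 carries an ethyl group, a propargyl group and a methylene that links it to an imidazole ring, and that ring bears a pyrimidine with a thiourea on it. C1 is the methylene of the chloroacetamide, flanked by Cl8 and the amide carbonyl. Two bonds change: N4-C1 forms and C1-Cl8 breaks.

We stay with the forecaster for the barrier. The forecaster thought that separating charge should cost energy. It reasoned that the propargyl and imidazolylmethyl groups would pull electron density from N4 and make it a weaker nucleophile. In the other direction, the amide carbonyl should activate C1 toward backside attack. The forecaster argued that the amide hydrogen might lean toward the departing chloride. The thiourea hydrogens of the substrate might fold round to do the same. The forecaster judged that such contacts would offset much of the cost of separating charge. The forecaster reasoned that joining two molecules into one would add an entropy cost to the free energy.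

For the geometry, the forecaster concluded that the separation of charge would make the transition state late. It expected C1-Cl8 to be stretched beyond its normal length. It pictured N4-C1 as close to formed but long, with the carbonyl allowing a slightly looser approach.

Now we turn to the calculation.

The source of energies and coordinates is OrbMol v2, which is a neural network potential.

Numbers mean gas-phase free energy (298 K, 1 atm, Grimme's treatment of low modes), counted from the separate molecules, unless noted.

How high is this step? The calculation arrives at a barrier that comes to 35.1 kcal/mol. The blind forecast of 27.0 kcal/mol for the barrier turned out 8.1 kcal/mol too low. The barrier is that of one starting conformer.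

Next we look at the transition state itself. GFN2-xTB yielded both the charges and the Wiberg bond orders. The geometry around C1 has an angle N4-C1-Cl8 of 160° in the transition state. Between the partners, the substrate has given up charge at the transition state, and the chloroacetamide has taken up charge at the saddle point. Bonding there comes as an N4-C1 bond order of 0.34 at the saddle point beside a C1-Cl8 bond order of 0.52. These bond orders put the transition state earlier than the forecaster expected.

We take the breaking bond now, which shows a C1-Cl8 separation of 1.79 Å in the path's first minimum and C1-Cl8 at 2.32 Å in the transition state. The forecast of 2.40 Å for C1-Cl8 ended up 0.08 Å too long.

Across the pictures, the forming bond shows N4-C1 of length 2.12 Å at the saddle point and N4-C1 at 1.50 Å at the product end of the path. The blind guess of 2.00 Å for N4-C1 in the transition structure turned out 0.12 Å too short. The potential was fitted to ωB97M-V with def2-TZVPD.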